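`C[Si](C)(C)C[N+:6]([BH-:5](C)C)=[CH2:2]>>C[Si](C)(C)C[N:6]([B:5](C)C)[CH3:2]`

`CC(=O)OC[N+:6]([BH-:5](C)C)=[CH2:2]>>CC(=O)OC[N:6]([B:5](C)C)[CH3:2]`

Read from left to right, both reactions drawn here are of one class: each is a hydride shift from boron to carbon in the Lewis adduct of a borane and an imine.

The single change between the two structures is the group on N6: the (trimethylsilyl)methyl member carries a methylene linked to a silicon atom with three methyl groups, and the acetoxymethyl member carries a methylene linked to the oxygen of an acetate ester. Everything else in the two reactants is the same. In each, N6 is joined by a double bond to the terminal methylene carbon C2 and by a single bond to the boron B5. B5 holds two methyl groups and the hydrogen H5. As drawn, N6 has a formal plus charge and B5 a formal minus charge. In both reactions the B5-H5 bond breaks and the H5-C2 bond forms, and C2-N6 drops to a single bond. The changed group sits on N6, next to the reacting atoms: N6 is bonded directly to both C2 and B5, and H5 never touches it. Each product is a neutral aminoborane: N6 carries B5 with its two methyl groups, a new methyl group made of C2 and the former H5, and the member's own group, intact.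

All barriers here are electronic energies from one level, B3LYP-D3(BJ)/def2-SVP; the two barriers have one kind of zero: the reactant at its lowest located minimum; at 1.0 kcal/mol or less a gap counts as too close to call; one set of geometries, from the gas phase, serves both media.

The (trimethylsilyl)methyl member comes to a barrier of 29.5 kcal/mol in the gas phase, the acetoxymethyl member to one of 25.4 kcal/mol: the acetoxymethyl member has the lower one, by 4.1 kcal/mol.

In a conductor-like polarizable continuum model of toluene, the (trimethylsilyl)methyl member has a barrier of 30.4 kcal/mol and the acetoxymethyl member one of 27.2 kcal/mol; between the two lies a gap of 3.2 kcal/mol, the acetoxymethyl member being the lower.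

Going from the gas phase to the conductor-like model of toluene, the barrier of the (trimethylsilyl)methyl member moves by +0.9 kcal/mol, that of the acetoxymethyl member by +1.8 kcal/mol; with its sign, as the acetoxymethyl member's barrier less the (trimethylsilyl)methyl member's, the gap reads -4.1 kcal/mol and then -3.2 kcal/mol: a move of 0.9 kcal/mol.

Across 115 counted pairs of 80 reactions in this class, 1.4 kcal/mol is the median size of a barrier's move and 0.3 kcal/mol that of a gap's; eight of ten gaps move by 0.6 kcal/mol or less; the order that is called in the gas phase, in 75 pairs, stands in the conductor-like model of toluene in 71, is turned round in none and is too close to call in 4; this pair is among those counted.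

Where a further pair of the class comes in, the estimate of the gap in the conductor-like model of toluene is the gap in the gas phase, to within 0.6 kcal/mol in eight cases of ten; a barrier by itself moves by 1.4 kcal/mol in the median, at least twice as far as a gap (0.3 kcal/mol); how true the continuum model is lies outside these numbers.

This pair's gap moves by 0.9 kcal/mol, beyond the 0.6 kcal/mol that eight of ten keep; and the order stands: the lower barrier is the acetoxymethyl member's in the gas phase and in the conductor-like model of toluene.

How often such an estimate holds was counted on some computed cases of the class; for further cases it may hold less often.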